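Problem. An amino ketone and a ketenimine combine into one molecule: `C[CH:8](C)[C:4](=O)CN.N=[C:2]=[CH2:7]>>[H]/N=[C:2](/[CH2:7][C:4](=O)CN)[CH:8](C)C`. How high is the barrier, and what kind of transition state does the step have, judged by how far its bonds have changed there? Energies are given in electronic energy at B3LYP-D3/TZVP in the gas phase, unless something else is named, and a barrier is counted from the separate reactants, each as the data set optimised it on its own. The energies are the RGD1 data set's own, at B3LYP-D3/TZVP; the set assigned the saddle point to this reaction with a trained classifier and reports no path followed from it at a DFT level; bond orders and charges are ours, at B3LYP-D3(BJ)/def2-SVP on the data set's geometries.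

Solution. Read the structures before anything else. In `C[CH:8](C)[C:4](=O)CN` the carbonyl carbon C4 carries the isopropyl carbon C8 on one side and the aminomethyl group on the other. In `N=[C:2]=[CH2:7]` the middle carbon C2 is double-bonded to nitrogen and to the methylene carbon C7. In the product `[H]/N=[C:2](/[CH2:7][C:4](=O)CN)[CH:8](C)C` the C2 to C7 unit stands between C8 and C4. So two new bonds form, C8-C2 and C7-C4, and C8-C4 breaks. The bond C7-C2 drops to a single bond, while the imine nitrogen, the carbonyl oxygen and the amino group keep their neighbours. The four reacting atoms C8, C2, C7 and C4 close a ring of four at the saddle point.

Questions to answer: how far has each of the three forming and breaking bonds come at the saddle point, where does that put the transition state, and how high is the climb?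

A note on definitions: bond orders are Wiberg bond orders in the IAO basis and charges are IAO charges, at B3LYP-D3(BJ)/def2-SVP on the data set's geometries. For the two new bonds the calculation gives C7-C4 with a bond order of 0.81 at the transition state and C8-C2 with a bond order of 0.17. As shares of the change: C7-C4 has made 84% of its change in bond order, and C8-C2 has made 17% of its change in bond order. For the breaking bond, C8-C4 has made 49% of its change in bond order. The distances in the four-membered ring are 2.48 Å for C8-C2 and 1.60 Å for C7-C4 and 2.06 Å for C8-C4. What has become of the former double bond? The calculation shows C7-C2 with a bond order of 1.15.

How is charge spread over the ring? The methylene carbon and its new partner carry a charge of -0.33 e on C7 and a charge of 0.30 e on C4. The other pair carries a charge of -0.22 e on C8 and a charge of 0.34 e on C2.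

Where does the transition state stand overall? Averaged over the ring, the three forming and breaking bonds have made 50% of their change in bond order on average, and this is a central transition state.

Now the energies. For the climb the calculation gives a 65.3 kcal/mol barrier in electronic energy at B3LYP-D3/TZVP in the gas phase (above the separate reactants, each as the data set optimised it on its own). For the balance between the two sides it gives a -26.2 kcal/mol reaction energy in electronic energy at B3LYP-D3/TZVP in the gas phase (between the molecules of the two sides, each as the data set optimised it on its own). For the way back it gives a 91.5 kcal/mol reverse barrier in electronic energy at B3LYP-D3/TZVP in the gas phase (above the product as the data set optimised it on its own).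

In short: a barrier of 65.3 kcal/mol in electronic energy at B3LYP-D3/TZVP in the gas phase (above the separate reactants, each as the data set optimised it on its own); a central transition state.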